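Start with the bonds that have to change in `C=C/[CH:5]=[CH:7]\[CH:3]=[CH:2]/[CH2:9]c1cc(F)cc(F)c1>>C=C[CH2:5]/[CH:7]=[CH:3]\[CH:2]=[CH:9]\c1cc(F)cc(F)c1`: H9-C5 forms and H9-C9 breaks. Now read along the chain from C9 to C5. C9-C2 and C3-C7 rise to a double bond, and C2-C3 and C7-C5 drop to a single bond. So H9 crosses from one end of that stretch to the other, with C2, C3 and C7 between.

What has been changed? In that drawing C9 carries a 3,5-difluorophenyl group. Its partner, `C=C/[CH:5]=[CH:7]\[CH:3]=[CH:2]/[CH2:9]C1CCC1`, carries a cyclobutyl group on C9 and is otherwise the same molecule. Where does the change sit relative to the reacting atoms? Directly on one of them: C9 is the carbon whose bond to H9 breaks.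

That leaves you three things to ask. What does the swap do to the barrier? Does H9 stand anywhere different between C9 and C5 at the transition state? And where does the step end?

Take the barrier, and fix the convention for energies as you do: energies are given in electronic energy at ωB97M-V/def2-TZVP//B3LYP-D3(BJ)/def2-SVP in the gas phase and a barrier is counted from the reactant at its lowest located minimum, unless something else is named. Put the two members side by side and from the cyclobutyl member to the 3,5-difluorophenyl member the barrier in electronic energy above the reactant at its lowest located minimum at ωB97M-V/def2-TZVP//B3LYP-D3(BJ)/def2-SVP in the gas phase goes down by 2.9 kcal/mol, from 41.9 kcal/mol to 39.0 kcal/mol.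

Now to the transition states. The group that was swapped stands on C9. The bond to look at is H9-C9, and with it H9-C5, the bond that H9 is heading for. Begin with the cyclobutyl member: H9-C9 at the transition state of the cyclobutyl member, 1.43 Å, is shorter than H9-C5, 1.49 Å. Turn to the 3,5-difluorophenyl member: H9-C9 at the transition state of the 3,5-difluorophenyl member, 1.42 Å, is shorter than H9-C5, 1.48 Å.

How do the two members compare in distance, and how far has each bond come? For that you need bond orders, and bond orders are Wiberg bond orders in the IAO basis, at B3LYP-D3(BJ)/def2-SVP. Across the pair, the two members are about the same in the H9-C5 distance, the H9-C9 distance, the share of its change in bond order that H9-C5 has made and the share of its change in bond order that H9-C9 has made, all at the transition state.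

Where on the path does the saddle point stand? The transition state is central in both members.

And where does the step end? The reaction energy in electronic energy between the reactant and the product, each at its lowest located minimum at ωB97M-V/def2-TZVP//B3LYP-D3(BJ)/def2-SVP in the gas phase for the 3,5-difluorophenyl member, 0.7 kcal/mol, is lower than that for the cyclobutyl member, 2.6 kcal/mol.

You can also read the barriers at the level of the geometries and weigh the two comparisons for yourself: the barrier in electronic energy above the reactant at its lowest located minimum at B3LYP-D3(BJ)/def2-SVP in the gas phase for the 3,5-difluorophenyl member, 35.9 kcal/mol, is lower than that for the cyclobutyl member, 39.7 kcal/mol.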